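Student: How high is the barrier when `O=CN1CC1` falls apart into dihydrogen, carbon monoxide and `C1=NC1`, and what does the transition state look like?

Tutor: Let us begin where a forecaster began who had only the drawings. The forecaster pictured a single fragmentation in which the formyl group leaves the ring nitrogen as carbon monoxide. It reasoned that three bonds would have to be given up while only one new bond to hydrogen would come in return. The forecaster thought that the two hydrogens would have to find each other across a bent array of atoms. It reasoned that the bond from the formyl carbon to nitrogen would resist stretching, since the nitrogen lone pair was thought to be shared with the carbonyl group. The forecaster judged that the driving force would give little help, so it expected the climb to be a high one. The forecaster argued that the bond breaking would have to be paid before the new bonds could give anything back, so the saddle point should lie late on the path. It expected the formyl bond to hydrogen to be stretched there. The forecaster thought that the two hydrogens would already stand close, since it assumed that such a bond would close quickly on contact.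

Now read the labelled reaction, `C1[N:5]([CH:3]=[O:9])[CH2:6]1>>[H][H].C1[N:5]=[CH:6]1.[O+:9]#[C-:3]`. H3 sits on the formyl carbon C3 and H6 on the ring carbon C6, and N5 joins the two carbons. C3-H3 breaks, C6-H6 breaks and C3-N5 breaks, while H3-H6 forms. In the drawn products N5-C6 rises to a double bond and C3-O9 rises to a triple bond.

Start with the geometry of the formyl hydrogen. The optimised reactant has C3-H3 at 1.12 Å at the reactant end of the path, and at the saddle point the calculation finds C3-H3 at 1.67 Å at the transition state. On that distance, the forecast of 1.55 Å for C3-H3 was 0.12 Å too short, which counts as a hit.

The next distance is the one between the two hydrogens. The saddle point shows H3-H6 at 0.89 Å, to be set against H3-H6 at 0.76 Å at the product end of the path. The blind forecast of 0.98 Å for H3-H6 at the transition state was 0.09 Å too long, which counts as a hit.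

The two other breaking bonds complete the picture. The ring carbon keeps C6-H6 at 1.60 Å, and the departing carbonyl carbon stands off with C3-N5 at 1.94 Å.

How far along are these bonds? A word on the bookkeeping: charges are IAO charges and bond orders are Wiberg bond orders in the IAO basis. By that measure, the four forming and breaking bonds have made 65% of their change in bond order on average at the transition state. As for the course of the path, along the path the bonds change in one stage. Where the saddle point lies on the path is the next question: the blind forecast that the transition state would be late holds: the transition state is late.

That leaves the energy. One convention applies: unless something else is named, an energy here is an electronic energy at B3LYP-D3(BJ)/def2-SVP in the gas phase, and a barrier is counted from the minimum at the reactant end of the path. The products lie at a reaction energy in electronic energy between the minima at the two ends of the path at B3LYP-D3(BJ)/def2-SVP in the gas phase that comes to 58.4 kcal/mol. The climb to the saddle point comes out as an 83.6 kcal/mol barrier in electronic energy above the minimum at the reactant end of the path at B3LYP-D3(BJ)/def2-SVP in the gas phase. For this height, the blind forecast of 82.0 kcal/mol for the barrier in electronic energy above the minimum at the reactant end of the path at B3LYP-D3(BJ)/def2-SVP in the gas phase was 1.6 kcal/mol too low, which counts as a hit. With the geometries unchanged, a better level, ωB97M-V/def2-TZVP, gives this step a reaction energy of +49.6 kcal/mol.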